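`C/[N:1]=[CH:9]/[O:6][C:4](=O)c1ccc(C#N)cc1>>C[N:1]([CH:9]=[O:6])[C:4](=O)c1ccc(C#N)cc1`

`C/[N:1]=[CH:9]/[O:6][CH:4]=O>>C[N:1]([CH:9]=[O:6])[CH:4]=O`

The pair shown is made of two reactions of a single class: each time, from left to right as drawn, a Mumm rearrangement.

The 4-cyanophenyl member and the hydrogen member share four labelled atoms: N1, which carries a methyl group; C9, which carries a hydrogen; O6; and the carbonyl carbon C4. On the left-hand side of each reaction these atoms form an open chain, with N1 double-bonded to C9, C9 singly bonded to O6, and O6 singly bonded to C4. On the right-hand side of each, N1 has three single bonds: to the methyl group, to C9 and to C4. C9 ends in a carbonyl with O6. The right-hand side has the N1-C4 bond, which the left-hand side lacks, and the O6-C4 bond is gone. C9-O6 rises to a double bond and C9-N1 drops to a single bond. The one group that changes stands on C4 on both sides of each reaction. In the 4-cyanophenyl member, C4 bears a benzene ring with a cyano group at the ring position opposite the attachment to C4; in the hydrogen member, C4 bears a hydrogen. The group thus sits directly on an atom whose bonds change, and the cyano group lies further off, across the ring.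

Lower means further towards the negative; at 1.0 kcal/mol or less apart, two reaction energies are too close to call; the structures of reactants and products were optimised once, at B3LYP-D3(BJ)/def2-SVP, and their harmonic frequencies come from that level too; right-hand side less left-hand side, taken between the reactant and the product, each at its lowest located minimum: that is either member's reaction energy; only the kind of energy changes; level and medium stay B3LYP-D3(BJ)/def2-SVP and the gas phase; free energy is meant at 298.15 K, with each molecule as an ideal gas at 1 atm.

The reaction energies in electronic energy are -19.0 kcal/mol (the 4-cyanophenyl member) and -23.0 kcal/mol (the hydrogen member): the hydrogen member is lower in reaction energy by 4.0 kcal/mol.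

For the reaction energy in free energy the calculation returns -17.4 kcal/mol for the 4-cyanophenyl member and -22.0 kcal/mol for the hydrogen member, so that the hydrogen member lies 4.6 kcal/mol lower.

The difference, the hydrogen member's reaction energy less the 4-cyanophenyl member's, is what a formal exchange would cost or give: the hydrogen member's reaction forwards together with the 4-cyanophenyl member's backwards.

The step from electronic energy to free energy changes the reaction energy of the 4-cyanophenyl member by +1.6 kcal/mol and that of the hydrogen member by +1.0 kcal/mol; that takes the difference from -4.0 kcal/mol to -4.6 kcal/mol: a change of 0.6 kcal/mol.

From 117 reactions of this class 141 pairs were formed and counted: by size, reaction energies shift by 1.6 kcal/mol in the median and differences change by 0.6 kcal/mol; eight in ten differences change by no more than 1.0 kcal/mol; of 100 pairs with a lower member in electronic energy, that member is still the lower in free energy in 95, the other one in none, and the call is too close in 5; the pairs counted for the class include this pair.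

Looking ahead to the next pair of this class, carry the difference in electronic energy over unchanged; eight times out of ten the difference in free energy lies within 1.0 kcal/mol of that; the lower member stays the lower in 95 of 100 pairs that can be ranked; a difference changes by 0.6 kcal/mol in the median, a reaction energy on its own shifts by 1.6 kcal/mol: at least twice as much; the counts compare one setting with the other and give no verdict on the harmonic treatment.

Carried over unchanged, this pair's difference would be off by 0.6 kcal/mol, within the 1.0 kcal/mol allowed; the ranking is the same both times: the hydrogen member lies lower in electronic energy and in free energy.

How often such an estimate holds was counted on some computed cases of the class; for further cases it may hold less often.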